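`CC(C)(C)O[CH2:10]/[CH:8]=[CH:6]\[CH:4]=[CH:1]/[CH:5]=[CH2:7]>>CC(C)(C)O/[CH:10]=[CH:8]/[CH:6]=[CH:4]\[CH:1]=[CH:5]/[CH3:7]`

`C1CC([CH2:10]/[CH:8]=[CH:6]\[CH:4]=[CH:1]/[CH:5]=[CH2:7])C1>>C1CC(/[CH:10]=[CH:8]/[CH:6]=[CH:4]\[CH:1]=[CH:5]/[CH3:7])C1`

The two reactions drawn here belong to one class: read from left to right, each is a [1,7]-sigmatropic hydrogen shift.

One group is all that differs between these two drawings: the tert-butoxy member has a tert-butoxy group on C10, joined through its oxygen, and the cyclobutyl member has a cyclobutyl ring there, joined through a ring carbon. The rest of the molecule is the same in both. Each is an open chain of seven carbons, running C10, C8, C6, C4, C1, C5, C7. C10 is the saturated end and carries H10; C7 is the methylene end. Between them stand three double bonds, C8-C6, C4-C1 and C5-C7, each separated from the next by one single bond.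

In both reactions H10 travels the length of the chain: the H10-C10 bond breaks and the H10-C7 bond forms. C8-C6, C4-C1 and C5-C7 each drop to a single bond, while C10-C8, C6-C4 and C1-C5 each rise to a double bond. The changed group sits directly on a reacting atom, C10, the carbon that gives up H10. Each product is again a chain of seven carbons with three double bonds, now ending in a methyl group at C7, and it keeps its group on C10, which has become a double-bond carbon.

Both members' barriers are counted from the reactant at its lowest located minimum; no structure is optimised anew in the solvent model: the geometries are the gas-phase ones; a gap is called only where it is larger than 1.0 kcal/mol; all barriers here are electronic energies from one level, B3LYP-D3(BJ)/def2-SVP.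

The barriers in the gas phase are 16.8 kcal/mol for the tert-butoxy member and 20.7 kcal/mol for the cyclobutyl member; the tert-butoxy member's is the lower by 3.9 kcal/mol.

The tert-butoxy member comes to a barrier of 17.5 kcal/mol in a conductor-like polarizable continuum model of acetonitrile, the cyclobutyl member to one of 21.3 kcal/mol; the tert-butoxy member's is the lower by 3.8 kcal/mol.

The barriers move by +0.7 kcal/mol for the tert-butoxy member and by +0.6 kcal/mol for the cyclobutyl member between the gas phase and the conductor-like model of acetonitrile: the gap (the cyclobutyl member's barrier less the tert-butoxy member's) goes from +3.9 kcal/mol to +3.8 kcal/mol and so moves by 0.1 kcal/mol.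

With 164 pairs of 66 reactions of this class counted, a single barrier moves by a median of 0.5 kcal/mol, the gap of a pair by a median of 0.1 kcal/mol, signs left aside; eight of ten gaps stay within 0.5 kcal/mol; of the 102 pairs whose gap is called in the gas phase, the order in the conductor-like model of acetonitrile is the same in 95, the reverse in none and too close to call in 7; the count takes in this pair too.

With a further pair of the class in view, the gap in the gas phase carries over to the conductor-like model of acetonitrile as it is, within 0.5 kcal/mol in eight cases of ten; against a gap's 0.1 kcal/mol, a barrier's own median move is 0.5 kcal/mol: twice as much or more; these numbers leave aside how near the continuum model comes to the truth.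

Here the gap moves by 0.1 kcal/mol, which is within the allowance of 0.5 kcal/mol; the tert-butoxy member has the lower barrier in the gas phase and in the conductor-like model of acetonitrile alike: the order holds.

How often such an estimate holds was counted on some computed cases of the class; for further cases it may hold less often.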